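The task is to follow the step `COC(=O)[N:7]=[N+:4]=[N-:1].CS(=O)(=O)[C:8](C)=[CH2:6]>>COC(=O)[N:7]1[N:4]=[N:1][CH2:6][C@:8]1(C)S(C)(=O)=O` from its two reactants to its product, bond by bond.

The structures come to begin with. In the azide `COC(=O)[N:7]=[N+:4]=[N-:1]` the three nitrogens form a chain. N7 carries the methoxycarbonyl group, N4 in the middle has a formal positive charge, and N1 at the free end has a formal negative charge. In the alkene `CS(=O)(=O)[C:8](C)=[CH2:6]` the two reacting atoms are joined by a double bond and differ sharply in what they carry. C8 bears a methyl group and a methylsulfonyl group, while C6 is a methylene end with two hydrogens and no substituent. In the product `COC(=O)[N:7]1[N:4]=[N:1][CH2:6][C@:8]1(C)S(C)(=O)=O` the substituted nitrogen is bonded to the substituted carbon, and the free nitrogen end is bonded to the methylene carbon, so a ring closes. The drawn product holds a ring of five atoms, three nitrogens and two carbons. C8 now carries four different groups, and N7 keeps its methoxycarbonyl group.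

Two bonds form, N7-C8 and N1-C6. N7-N4 drops to a single bond, and C8-C6 drops to a single bond as well.

The step drawn here, read from left to right, is a 1,3-dipolar cycloaddition of an azide to an alkene.

The path comes next, with its energies and bond orders. Unless the sentence names something else, read every energy as electronic energy at B3LYP-D3(BJ)/def2-SVP in the gas phase and every barrier as measured from the complex of the two partners. Bond orders are Wiberg bond orders in the IAO basis and charges are IAO charges.

Where does the transition state lie? The transition state lies at 43% of the stretch of the path in which the bonds change. For the atoms N7, C8, N1 and C6 at that place on the path, the point at 43% of the stretch of the path in which the bonds change has an electronic energy at B3LYP-D3(BJ)/def2-SVP in the gas phase of 24.6 kcal/mol above the complex of the two partners, with 2.20 Å for N7-C8 (bond order 0.29), 2.06 Å for N1-C6 (0.41).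

How high is the barrier? The calculation gives a 24.6 kcal/mol barrier in electronic energy above the complex of the two partners at B3LYP-D3(BJ)/def2-SVP in the gas phase. Beside it stands a 28.5 kcal/mol barrier in electronic energy above the complex of the two partners at ωB97M-V/def2-TZVP//B3LYP-D3(BJ)/def2-SVP in the gas phase.

How far have the bond changes come at the transition state? Judged by how far the bond changes have come at the transition state, 35% on average (under 40% early, over 60% late), the transition state is early; the per cent of the stretch says where it lies on the way, which is another measure.

The path has a single stage.

Beyond the transition state, N7-C8 and N1-C6 are again the bonds to look at, and here the point at 99% of the stretch of the path in which the bonds change has an electronic energy at B3LYP-D3(BJ)/def2-SVP in the gas phase of 7.6 kcal/mol below the complex of the two partners, with 1.60 Å for N7-C8 (bond order 0.89), 1.48 Å for N1-C6 (0.99).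

The point at 99% of that stretch is not the path's end: its energy stands 13.5 kcal/mol above the minimum at the product end of the path. For the step as drawn the calculation finds a -21.1 kcal/mol reaction energy in electronic energy between the minima at the two ends of the path at B3LYP-D3(BJ)/def2-SVP in the gas phase.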